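I start with the drawing: `Clc1cccc(/[CH:9]=[S+:7]/[O-:1])c1.CS[C:4]#[C:6]C>>CS[C:4]1=[C:6](C)[C@H:9](c2cccc(Cl)c2)[S:7][O:1]1`. C9 carries one hydrogen and a benzene ring with a chlorine on it. C9 is doubly bonded to S7. S7 holds the formal positive charge, and O1, bonded to S7, holds the formal negative one. On the other partner, C4 bears the methylthio group and C6 bears a methyl group. C4 and C6 share a triple bond.

Now I commit to the bonds. Two bonds form: C9-C6 and O1-C4. C9-S7 drops to a single bond, and C4-C6 drops to a double bond. The product ring has five atoms: C4, C6, C9, S7 and O1. The step drawn here, read from left to right, is a 1,3-dipolar cycloaddition of a sulfine (a thiocarbonyl oxide) to an alkyne.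

Next, what could be expected from these structures alone. The forecaster reasoned that C9 would be the electrophilic end and O1 the nucleophilic end. It expected the methylthio group on C4 to make C6 the electron-rich end of the alkyne. It reasoned that this matched pairing would lower the barrier. The forecaster judged the sulfine a fairly reactive dipole. It thought the aryl group on C9 would keep the barrier from being very small. For the overall energy, the forecaster reasoned that trading two pi bonds for two sigma bonds would be strongly downhill. It expected the weak sulfur-oxygen single bond and the unconjugated ring to temper that release.

I need a real height now. What follows is electronic energy at ωB97M-V/def2-TZVP on geometries from B3LYP-D3(BJ)/def2-SVP in the gas phase wherever nothing else is named, with each barrier counted from the separated molecules. The saddle point stands at a barrier of 17.5 kcal/mol in electronic energy above the separated molecules at ωB97M-V/def2-TZVP//B3LYP-D3(BJ)/def2-SVP in the gas phase. The blind forecast of 15.0 kcal/mol for the barrier in electronic energy above the separated molecules at ωB97M-V/def2-TZVP//B3LYP-D3(BJ)/def2-SVP in the gas phase was 2.5 kcal/mol too low.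

I take that height and vary the method. Keeping the structures of the saddle point and of the minima on both sides as B3LYP-D3(BJ)/def2-SVP gave them, the barrier in electronic energy above the separated molecules in the gas phase is 6.1 kcal/mol at B3LYP-D3(BJ)/def2-SVP, 13.0 kcal/mol at ωB97X-D/6-311+G(d,p), 11.9 kcal/mol at ωB97X-D/def2-SVP and 17.5 kcal/mol at ωB97M-V/def2-TZVP. I set two of these against the starting method. Set against B3LYP-D3(BJ)/def2-SVP, ωB97X-D/6-311+G(d,p)//B3LYP-D3(BJ)/def2-SVP raises the barrier, counted from the separated molecules, by 6.9 kcal/mol, both in electronic energy in the gas phase. I take the other comparison as well: set against B3LYP-D3(BJ)/def2-SVP, ωB97X-D/def2-SVP//B3LYP-D3(BJ)/def2-SVP raises the barrier, counted from the separated molecules, by 5.8 kcal/mol, both in electronic energy in the gas phase.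

Then I surround the molecules with a continuum. Going from the gas phase to a conductor-like polarizable continuum model of acetonitrile at B3LYP-D3(BJ)/def2-SVP, in electronic energy, raises the barrier, counted from the separated molecules, by 3.2 kcal/mol, and going from the gas phase to the SMD (solvation model based on density) continuum model of acetonitrile at B3LYP-D3(BJ)/def2-SVP, in electronic energy, raises the barrier, counted from the separated molecules, by 3.4 kcal/mol. I repeat this with the second solvent. Going from the gas phase to a conductor-like polarizable continuum model of toluene at B3LYP-D3(BJ)/def2-SVP, in electronic energy, raises the barrier, counted from the separated molecules, by 1.8 kcal/mol, and going from the gas phase to the SMD (solvation model based on density) continuum model of toluene at B3LYP-D3(BJ)/def2-SVP, in electronic energy, raises the barrier, counted from the separated molecules, by 2.4 kcal/mol.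

Last, I ask where the step leads. The step has a -48.9 kcal/mol reaction energy in electronic energy between the minima at the two ends of the path at B3LYP-D3(BJ)/def2-SVP in the gas phase. It also has a -43.7 kcal/mol reaction energy in electronic energy between the minima at the two ends of the path at ωB97M-V/def2-TZVP//B3LYP-D3(BJ)/def2-SVP in the gas phase. The two sides show a -52.3 kcal/mol reaction energy in electronic energy between the separate, relaxed molecules of the two sides at ωB97M-V/def2-TZVP//B3LYP-D3(BJ)/def2-SVP in the gas phase. The blind forecast of -38.0 kcal/mol for the reaction energy in electronic energy between the separate, relaxed molecules of the two sides at ωB97M-V/def2-TZVP//B3LYP-D3(BJ)/def2-SVP in the gas phase was 14.3 kcal/mol too high.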